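`C[C:4]1([N+:8](C)(C)[O-:9])CC[CH2:5]1`

Start with what is drawn. The reactant has a four-membered carbon ring. C4 is one ring atom, and it carries a methyl group and N8. N8 carries two methyl groups and O9. N8 has a formal plus charge and O9 a formal minus charge. C5 is the ring neighbour of C4, and C5 carries H5 and one more hydrogen. So the negative oxygen and a hydrogen on the next carbon sit in one molecule. O9 and N8 are bonded to each other, and C4 and C5 are bonded to each other.

The reaction as drawn is `C[C:4]1([N+:8](C)(C)[O-:9])CC[CH2:5]1>>C[C:4]1=[CH:5]CC1.C[N:8](C)[OH:9]`. As drawn, from left to right, this step is a Cope elimination.

Now the bookkeeping. H5-O9 forms. H5-C5 breaks. C4-N8 breaks. C5-C4 rises to a double bond. The carbon ring stays a four-membered ring, now with that double bond in it. C4 keeps its methyl group, and C5 keeps one hydrogen. The nitrogen fragment keeps its two methyl groups and O9, and O9 now holds the former H5. Both products are neutral as drawn. I commit to that reading: one step moves H5 from C5 to O9 and cuts C4-N8.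

Before any number I fix the conventions. Unless the sentence names something else, read every energy as electronic energy at B3LYP-D3(BJ)/def2-SVP in the gas phase and every barrier as measured from the minimum at the reactant end of the path. The charges are IAO charges and the bond orders are of Wiberg's kind, in the IAO basis.

Where does the transition state lie? The transition state comes at 56% of the stretch of the path in which the bonds change. I look at H5-O9, H5-C5 and C4-N8 there. At 56% of the stretch of the path in which the bonds change, the electronic energy at B3LYP-D3(BJ)/def2-SVP in the gas phase is 23.5 kcal/mol above the minimum at the reactant end of the path, with H5-O9 at 1.29 Å (bond order 0.39), H5-C5 at 1.31 Å (0.49), C4-N8 at 2.21 Å (0.33).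

How high is that climb? This step has a barrier that comes to 23.5 kcal/mol in electronic energy above the minimum at the reactant end of the path at B3LYP-D3(BJ)/def2-SVP in the gas phase. Beside it stands a barrier that comes to 33.6 kcal/mol in electronic energy above the minimum at the reactant end of the path at ωB97M-V/def2-TZVP//B3LYP-D3(BJ)/def2-SVP in the gas phase.

How far have the three bonds come at that point, counted by bond order? The three forming and breaking bonds have made 52% of their change in bond order at the transition state, on average: by that measure (under 40% early, over 60% late) it is central; where it lies on the way, in per cent of the stretch, is another measure.

Now the hydrogen. H5 has two bonds to watch, H5-C5 and H5-O9. Do they change together or one after the other? Along the path H5-C5 and H5-O9 change together. How do the two stand at the transition state? H5-C5 and H5-O9 are about equally far along at the transition state. What is the timing of each one? H5-O9 has made half of its change by 57% of the stretch of the path in which the bonds change, and H5-C5 has made half of its change by 57% of that stretch. Where does C4-N8 stand in this count? C4-N8 has made half of its change by 48% of that stretch. The path runs in one stage.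

Now I move on along the path. I read H5-O9, H5-C5 and C4-N8 again. At 97% of the stretch of the path in which the bonds change, the electronic energy at B3LYP-D3(BJ)/def2-SVP in the gas phase is 9.9 kcal/mol above the minimum at the reactant end of the path, with H5-O9 at 0.99 Å (bond order 0.78), H5-C5 at 1.89 Å (0.07), C4-N8 at 2.53 Å (0.07). At 97% of that stretch the path is not yet at its end: the energy there lies 7.0 kcal/mol above the minimum at the product end of the path. The step comes with a reaction energy of 2.9 kcal/mol in electronic energy between the minima at the two ends of the path at B3LYP-D3(BJ)/def2-SVP in the gas phase.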